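`C[C:7]1=[CH:8][CH:6]=[CH:4]C1.C1COC([CH:3]=[O:2])O1`

How high is the barrier when one diene adds across the carbonyl group of four aldehydes that differ in the group on C3, and which other quantity changes along with that barrier from member to member?

In every aldehyde C3 is the carbonyl carbon, O2 is its oxygen, C3 bears one hydrogen, and the group that varies sits directly on C3. In all four the atom attached to C3 is a carbon, and what differs is what that carbon carries. In `[O:2]=[CH:3]C1OCCO1`, the 1,3-dioxolan-2-yl member, it is a ring carbon bearing two oxygens, inside a ring of five atoms. In `[O:2]=[CH:3]c1ncco1`, the oxazol-2-yl member, it is a ring carbon lying between a ring nitrogen and a ring oxygen, again in a ring of five atoms. In `CC(=O)OC[CH:3]=[O:2]`, the acetoxymethyl member, it is a methylene carbon bearing the oxygen of an ester, and the ester carbonyl lies beyond that oxygen. In `[O:2]=[CH:3]C(F)F`, the difluoromethyl member, it is an open-chain carbon bearing two fluorines and one hydrogen. Two members thus carry a ring on C3 and two carry an open chain. Three put two heteroatoms on the carbon attached to C3, and the acetoxymethyl member puts one there.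

The partner is the same throughout: the diene `C[C:7]1=[CH:8][CH:6]=[CH:4]C1`, whose four diene carbons run C7, C8, C6, C4. C7 bears a methyl group, and C4 bears one hydrogen and is joined to the ring methylene. For the 1,3-dioxolan-2-yl member the reaction as drawn is `C[C:7]1=[CH:8][CH:6]=[CH:4]C1.C1COC([CH:3]=[O:2])O1>>C[C@@:7]12C[C@@H:4]([CH:6]=[CH:8]1)[C@H:3](C1OCCO1)[O:2]2`. Two bonds form, C4-C3 and C7-O2, and the reacting atoms make a ring of six atoms at the transition state. C3-O2 drops to a single bond. C4-C6 drops to a single bond. C8-C7 drops to a single bond. C6-C8 rises to a double bond. In the product `C[C@:7]12[CH:8]=[CH:6][C@H:4](C1)[C@H:3](C1OCCO1)[O:2]2`, O2 and C3 form a bridge of two atoms between C7 and C4. The group on C3 comes through unchanged as drawn in every member.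

The forecaster reasoned that the comparison would rest on how the group on C3 changed the electrophilicity of the aldehyde. The forecaster thought that an aldehyde would be a poor partner for this diene unless its carbonyl were made electron-poor. Groups pulling electron density out of the carbonyl should lower the barrier. The forecaster reasoned that the difluoromethyl group should give the lowest barrier because it pulled strongly by induction and had no conjugation to lose. The oxazol-2-yl ring should come second because it would pull hard on the carbonyl but would partly lose its conjugation with it at the transition state. The forecaster judged that the 1,3-dioxolan-2-yl group would come third because its two oxygens gave a decent pull through one bond. The acetoxymethyl group should have the highest barrier because its single oxygen on the neighbouring carbon would activate the carbonyl the least.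

Now to the calculation. Unless something else is named, an energy here is an electronic energy at ωB97M-V/def2-TZVP on geometries from B3LYP-D3(BJ)/def2-SVP in the gas phase and a barrier is counted from the separated molecules. The members are compared by their exo transition states, and the endo ones are left out. The blind forecast that the barriers would rise in the order the difluoromethyl member, the oxazol-2-yl member, the 1,3-dioxolan-2-yl member and the acetoxymethyl member does not hold: in rising order of the barrier in electronic energy above the separated molecules at ωB97M-V/def2-TZVP//B3LYP-D3(BJ)/def2-SVP in the gas phase: the difluoromethyl member, 11.3 kcal/mol, and the 1,3-dioxolan-2-yl member, 11.7 kcal/mol, about the same; the oxazol-2-yl member, 14.6 kcal/mol; the acetoxymethyl member, 16.5 kcal/mol. This gives a range of 5.2 kcal/mol between the lowest and the highest value of the barrier in electronic energy above the separated molecules at ωB97M-V/def2-TZVP//B3LYP-D3(BJ)/def2-SVP in the gas phase in the series.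

Now the reaction energies. In rising order of the reaction energy in electronic energy between the separate, relaxed molecules of the two sides at ωB97M-V/def2-TZVP//B3LYP-D3(BJ)/def2-SVP in the gas phase: the difluoromethyl member, -20.8 kcal/mol; the 1,3-dioxolan-2-yl member, -19.1 kcal/mol; the acetoxymethyl member, -15.3 kcal/mol, and the oxazol-2-yl member, -15.3 kcal/mol, about the same. Does the reaction energy go along with the barrier here?

Among the four members, in every pair that differs in both, the lower barrier in electronic energy above the separated molecules at ωB97M-V/def2-TZVP//B3LYP-D3(BJ)/def2-SVP in the gas phase goes with the lower reaction energy between the separate, relaxed molecules of the two sides; in one further pair the barrier differs though the reaction energy does not.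

Next come the distances of the two new bonds at the transition state. For the two members with a ring on C3, the optimised structures show C4-C3 at 1.92 Å and C7-O2 at 2.22 Å at the transition state of the 1,3-dioxolan-2-yl member and C4-C3 at 2.01 Å and C7-O2 at 2.02 Å at the transition state of the oxazol-2-yl member. The two open-chain groups give C4-C3 at 1.96 Å and C7-O2 at 2.15 Å at the transition state of the acetoxymethyl member and C4-C3 at 1.95 Å and C7-O2 at 2.19 Å at the transition state of the difluoromethyl member. Does the C4-C3 distance at the transition state go along with the barrier here?

Among the four members, in three of the four pairs that differ in both, the lower barrier in electronic energy above the separated molecules at ωB97M-V/def2-TZVP//B3LYP-D3(BJ)/def2-SVP in the gas phase goes with the shorter C4-C3 distance at the transition state, in the other one with the longer; in one further pair the barrier differs though that distance does not.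

And the C7-O2 distance at the transition state?

Among the four members, in four of the five pairs that differ in both, the lower barrier in electronic energy above the separated molecules at ωB97M-V/def2-TZVP//B3LYP-D3(BJ)/def2-SVP in the gas phase goes with the longer C7-O2 distance at the transition state, in the other one with the shorter.

How far have the two new bonds come at the transition state? Bond orders are Wiberg bond orders in the IAO basis, at B3LYP-D3(BJ)/def2-SVP. For the bond to oxygen, in rising order of the share of its change in bond order that C7-O2 has made at the transition state: the 1,3-dioxolan-2-yl member, 27%, and the difluoromethyl member, 29%, and the acetoxymethyl member, 31%, about the same; the oxazol-2-yl member, 40%. For the bond to carbon, C4-C3 stands at 55% of its change in bond order at the transition state of the 1,3-dioxolan-2-yl member, and C4-C3 stands at 52% of its change in bond order at the transition state of the oxazol-2-yl member. The open-chain groups complete the set: C4-C3 stands at 54% of its change in bond order at the transition state of the acetoxymethyl member, and C4-C3 stands at 52% of its change in bond order at the transition state of the difluoromethyl member. Member by member, C4-C3 is further along than C7-O2 at the transition state of the 1,3-dioxolan-2-yl member, C4-C3 is further along than C7-O2 at the transition state of the acetoxymethyl member, and C4-C3 is further along than C7-O2 at the transition state of the difluoromethyl member. On its place along the path, the transition state is central in all four members.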